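What happens to this ring when it gives off carbon dioxide, and how high is the barrier?

Begin with the groups around the reacting atoms, as drawn in the reaction: `O=[N+]([O-])c1ccc(-c2ccc[c:1](-[c:9]3[n:5][o:6][c:8](=O)[o:4]3)c2)cc1>>O=[C:8]=[O:6].O=[N+]([O-])c1ccc(-c2ccc[c:1]([N:5]=[C:9]=[O:4])c2)cc1`. On the left stands one molecule, and its five-membered ring runs C9, N5, O6, C8, O4 and back to C9. Inside that ring, C9 carries a double bond to N5. Outside the ring, C9 carries an aryl ring, attached through C1. C8 sits between the two ring oxygens, O6 and O4, and bears a carbonyl oxygen outside the ring, an atom with no label. The aryl ring that holds C1 carries a second aryl ring meta to C1, and that outer ring bears a nitro group para to the bond joining the two rings. No labelled atom lies on the outer ring or in the nitro group.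

On the right stand two molecules. One is carbon dioxide, built from C8, O6 and the unlabelled carbonyl oxygen. The other keeps both aryl rings and the nitro group, and it ends in an isocyanate group: C1 is bonded to N5, N5 is doubly bonded to C9, and C9 is doubly bonded to O4.

Now trace the atoms from left to right. C1 is bonded to C9 on the left and to N5 on the right, and C9 and N5 are neighbours in the ring. C1-C9 breaks and C1-N5 forms. N5-O6 breaks and C8-O4 breaks. Cutting those two ring bonds divides the ring into two parts, so O6 and C8 leave as one unit, while C9, N5 and O4 stay with the aryl group. O6-C8 rises to a double bond, and C9-O4 rises to a double bond. Counted as drawn, one bond forms and three break.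

Each number in a solvent rests on single points at the gas-phase geometries, in electronic energy at B3LYP-D3(BJ)/def2-SVP, and is set against the gas phase; the barrier is counted from the minimum at the reactant end of the path; up to 0.5 kcal/mol counts as about the same. The calculation finds a barrier of 42.3 kcal/mol in the gas phase for this step. For acetonitrile, the conductor-like model lowers the barrier by 0.4 kcal/mol; SMD lowers it by 0.5 kcal/mol: both count as about the same as in the gas phase. For toluene, the conductor-like model lowers the barrier by 0.2 kcal/mol; SMD lowers it by 0.1 kcal/mol: both count as about the same as in the gas phase. In the conductor-like model the barrier comes out about the same in acetonitrile and in toluene: 0.2 kcal/mol apart. Charges are IAO charges. The labelled atoms are C1 on the aryl ring and C9, N5, O6, C8 and O4 of the ring that opens; at them C1-N5 forms, C1-C9, N5-O6 and C8-O4 break, and C9-O4 and O6-C8 each rise to a double bond. Signs aside, the labelled atoms bear 0.38 e more charge at the transition state than at the reactant end of the path. Of every 100 steps computed alike whose labelled atoms bear over 0.10 e more charge, signs aside, at the transition state, acetonitrile in the conductor-like model lowers the barrier in 62, leaves it about the same in 21 and raises it in 17: this step is one of the 21 with about the same barrier; in SMD acetonitrile leaves this step's barrier about the same.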